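`CO[c:1]1[cH:9][cH:2]o[cH:7]1.FC(F)(F)[CH:3]=[O:5]`

Two new bonds have to be made here: C2-C3 forms between a ring carbon of the furan and the carbonyl carbon of the aldehyde, and C7-O5 forms between the other ring carbon bonded to the furan oxygen and the carbonyl oxygen. No bond breaks as drawn; the remaining changes are changes of bond order. In the furan ring, C9-C1 rises to a double bond, C2-C9 drops to a single bond, and C1-C7 drops to a single bond. In the aldehyde, C3-O5 drops to a single bond.

The furan, `CO[c:1]1[cH:9][cH:2]o[cH:7]1`, is a five-membered ring of four carbons and one oxygen. C2 and C7 are the two carbons bonded to that oxygen, and each carries one hydrogen. C1 carries a methoxy group and stands between C7 and C9, and C9 carries one hydrogen and links C1 to C2. The methoxy group therefore sits next to the reacting carbon C7, and C2 has no substituent beyond its hydrogen. The aldehyde, `[O:5]=[CH:3]C(F)(F)F`, has C3 bearing one hydrogen and a trifluoromethyl group, with O5 as its carbonyl oxygen. At the transition state, on the exo approach, the reacting atoms form a ring of six atoms.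

The product, `CO[C:1]1=[CH:9][C@H:2]2O[C@@H:7]1[O:5][C@@H:3]2C(F)(F)F`, is a bicycle with C2 and C7 as bridgeheads. Three bridges join them: the former furan oxygen alone, the pair C9 and C1, and the pair C3 and O5. The six-membered ring runs through C2, C9, C1, C7, O5 and C3. The methoxy group stays on C1, now a carbon of the ring's double bond and a neighbour of C7. The trifluoromethyl group stays on C3, a neighbour of C2. C7 now carries two oxygens, the bridging oxygen and O5.

32 reactions that we have computed ourselves make up a card of this reaction's class: each, as drawn, a hetero-Diels-Alder reaction of a diene with a heterodienophile, each with a path that joins its two ends; all of them are computed here along the path that takes the exo approach, and pair a furan with an aliphatic aldehyde. A barrier counts from the separated molecules; all energies are electronic, at ωB97M-V/def2-TZVP//B3LYP-D3(BJ)/def2-SVP in the gas phase. The card's median barrier is 26.4 kcal/mol, and eight of ten of its barriers lie between 15.7 kcal/mol and 29.3 kcal/mol. With each member left out in turn, the median of the others misses its barrier by 4.7 kcal/mol on the mean and comes within two kcal/mol for 38% of them. This reaction's own estimate, made without it, is 26.5 kcal/mol. The calculation gives a barrier of 15.6 kcal/mol. Against the card's middle eight tenths this barrier lies at the span's lower edge. The estimate missed by 10.9 kcal/mol, too high; that is larger than the card's mean error of 4.7 kcal/mol. At the saddle point, C2-C3: between 1.82 Å and 1.96 Å in eight of ten of the card's reactions, 1.87 Å by the card's estimate, 1.86 Å in the calculation; C7-O5: between 1.90 Å and 2.10 Å in eight of ten of the card's reactions, 2.01 Å by the card's estimate, 2.08 Å in the calculation. As judged by how far its bonds have changed, the saddle point is central.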